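`[Cu:4]<-1(<-[CH2:2]=[CH:3]1Cc1c(ccc(/C=C/C(=O)/C=C/c2ccc(cc2)Br)c1)OC)(<-[P:5](C)(C)C)[B:1]1OC(C)(C(C)(C)O1)C`

Next to Cu4 sit a pinacol boryl group, attached through B1, a phosphine, attached through P5, and the end alkene C2-C3, which belongs to an allyl arm on an aromatic ring. Away from the metal, that ring carries a methoxy group beside the arm and a dienone chain that ends in a bromophenyl group. Here is the step: `[Cu:4]<-1(<-[CH2:2]=[CH:3]1Cc1c(ccc(/C=C/C(=O)/C=C/c2ccc(cc2)Br)c1)OC)(<-[P:5](C)(C)C)[B:1]1OC(C)(C(C)(C)O1)C>>[Cu:4](<-[P:5](C)(C)C)[C@@H:3](Cc1cc(/C=C/C(=O)/C=C/c2ccc(Br)cc2)ccc1OC)[CH2:2][B:1]1OC(C)(C(C)(O1)C)C`. An arrow in the drawing marks a ligand atom that lends electrons to the metal, and arrows from neighbouring carbons stand for one side-on hold. The ligands of Cu4 at the start include trimethylphosphine. What happens here is the shift of a boryl group from copper to the end carbon of a bound alkene. As drawn, C2-B1 forms while Cu4-B1 and Cu4-C2 break. C3 keeps Cu4 and becomes a stereocentre, carrying the benzyl arm and the methylene C2 with its new boryl group. OrbMol v2 (a neural network potential) gave the energies and structures; OrbMol v2 approximates ωB97M-V/def2-TZVPD, and a small network trained at this level on similar steps corrected geometries and energies alike. Now to what the drawing leaves open. Which spin state goes with this complex? The complex was taken as a singlet throughout. Which way round does the alkene take the boryl group? The direction of addition was fixed by the drawing and not chosen by the calculation, and the direction with Cu4 on C2 is not covered here. And the dienone, with its own alkenes and its ketone, does it take part? No other reactive group of the molecule was tested.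

Now the shape along the path. Does Cu4 let go of B1 early? Cu4-B1 is 2.04 Å in the starting form and 2.06 Å at the top of the barrier. What does the new bond look like once it is made? C2-B1 is 1.56 Å in the final form. No length is given for C2-B1 at the transition state, where the method is less sure. How does the alkene carbon that receives boron part from the metal? Cu4-C2 moves from 2.12 Å in the starting form to 1.99 Å at the top of the barrier and to 2.96 Å in the final form. And the carbon that stays on copper? Cu4-C3 passes from 2.18 Å through 2.01 Å at the top of the barrier to 1.97 Å. What happens to the alkene bond itself? In the starting form C3-C2 is 1.36 Å, at the top of the barrier 1.48 Å, in the final form 1.55 Å. And the phosphine, which stays on Cu4 all the way? Cu4-P5 is 2.27 Å in the starting form, 2.16 Å at the top of the barrier and 2.22 Å in the final form.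

Now the energies. Gas-phase electronic energy is meant, measured from the starting form. The step must clear a 12.8 kcal/mol barrier. The barrier belongs to one initial conformer. Counted from the start, the final form is 17.8 kcal/mol lower. That leaves a return barrier of 30.6 kcal/mol. Zero-point energy is left out of the electronic energies.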